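`COC(=O)C[c:7]1[n:9][n:2][n:5](-c2ccccc2)[n:4]1`

A phenyl ring stands on N5 and a methylene group stands on C7 in the reaction `COC(=O)C[c:7]1[n:9][n:2][n:5](-c2ccccc2)[n:4]1>>COC(=O)C[C:7]#[N+:4][N-:5]c1ccccc1.[N:9]#[N:2]`. The methylene carbon bears two hydrogens and links C7 to the carbonyl carbon of the ester group, a methyl ester. As drawn, from left to right, this step is a loss of dinitrogen from a 2,5-disubstituted tetrazole to a nitrile imine.

What does the starting molecule consist of? The reactant `COC(=O)C[c:7]1[n:9][n:2][n:5](-c2ccccc2)[n:4]1` has a five-membered ring of one carbon and four nitrogens. Read around the ring, the atoms run C7, N9, N2, N5, N4 and back to C7. C7 is the one ring carbon, and it carries the side chain with the ester group. N5 lies between N2 and N4 and carries the phenyl ring. N2, N4 and N9 bear no substituent, and the ring as drawn holds no formal charge.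

Which bonds are lost? Two bonds break: C7-N9 and N5-N2. Each of them ends at one atom of the pair N9 and N2, and these two atoms are bonded to one another. The ring opens at both places, and the pair leaves as a separate molecule. The remaining ring atoms stay linked in the sequence C7, N4, N5.

Does any bond form between atoms that were apart? None does: C7 and N4 are neighbours in the ring, and N2 and N9 are neighbours as well.

What is new on the product side? One molecule has become two. The N2-N9 bond is now the triple bond of dinitrogen, `N#N`. The other product, `COC(=O)C[C:7]#[N+:4][N-:5]c1ccccc1`, is an open chain with a triple bond at C7-N4. C7 now bears the methylene group and that triple bond alone, N4 bears a formal positive charge, and N5 bears a formal negative charge beside its phenyl ring. The ester group and the phenyl ring are drawn alike on both sides.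

B3LYP-D3(BJ)/def2-SVP for energies, geometries and harmonic frequencies alike, an ideal gas at 298.15 K and 1 atm; in this class one molecule passes through the saddle point, and barriers count from the reactant at its lowest located minimum. A Gibbs free energy of activation adds to the electronic barrier the changes in zero-point energy, thermal enthalpy and, times minus the temperature, entropy. In electronic energy 39.5 kcal/mol, in free energy 34.8 kcal/mol: this reaction's correction comes to -4.7 kcal/mol. One molecule keeps its translation and nearly all its rotation: the entropy term alone comes to -1.7 kcal/mol. In the 197 reactions counted for this class the median correction is -4.7 kcal/mol, four in five from -5.0 kcal/mol to -4.1 kcal/mol; here it lies inside that range. For a further reaction of the class: its electronic barrier less 4.7 kcal/mol, margin 0.6 kcal/mol: enough in at least four of five counted reactions. For this reaction the median correction gives 34.8 kcal/mol, the computed barrier 34.8 kcal/mol: a gap of 0.0 kcal/mol, inside the margin.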